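As drawn, the case joins two unsymmetrical partners. The nitrone `C/[CH:7]=[N+:3](/C)[O-:2]` carries a methyl group and a hydrogen on its carbon end C7, a further methyl group on N3, and a bare oxygen end O2. The alkene `CC[CH:1]=[C:9](C)C` has an ethyl group and a hydrogen on C1, while C9 bears two methyl groups and no hydrogen.

Both ends of the nitrone must bond to the alkene, and the product is a five-membered ring made of C7, N3, O2 and the two former alkene carbons. C7-N3 drops to a single bond and C1-C9 drops to a single bond. The ends can pair in two ways. In one pairing, drawn as `C/[CH:7]=[N+:3](/C)[O-:2].CC[CH:1]=[C:9](C)C>>CC[C@@H:1]1[C@H:7](C)[N:3](C)[O:2][C:9]1(C)C`, C7-C1 and O2-C9 form, and the ethyl-bearing carbon ends up bonded to the carbon end of the nitrone. In the other, drawn as `C/[CH:7]=[N+:3](/C)[O-:2].CC[CH:1]=[C:9](C)C>>CC[C@H:1]1[O:2][N:3](C)[C@H:7](C)[C:9]1(C)C`, C7-C9 and O2-C1 form, and the ethyl-bearing carbon ends up bonded to oxygen. Each pairing comes in an exo and an endo form, named with the ethyl group as the reference, which gives four paths. The exo ethyl-bearing carbon at carbon path leads to `CC[C@@H]1[C@H](C)N(C)OC1(C)C`, the endo ethyl-bearing carbon at oxygen path to `CC[C@H]1ON(C)[C@H](C)C1(C)C`, the exo ethyl-bearing carbon at oxygen path to `CC[C@H]1ON(C)[C@@H](C)C1(C)C`, and the endo ethyl-bearing carbon at carbon path to `CC[C@@H]1[C@@H](C)N(C)OC1(C)C`.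

What could one anticipate from these structures alone? The forecaster reasoned that the oxygen of the nitrone would prefer to reach C9 and that C7 would prefer to reach C1. It argued that joining C7 to the doubly methylated C9 would carry a penalty and would misalign the charge distribution. Paths of that pairing should therefore lie clearly above the other two. The forecaster thought that an alkyl nitrone would offer the endo arrangement nothing beyond added contact between the ethyl group and the neighbouring methyl groups. The forecaster expected that the exo approach would have the lower barrier in each pairing.

The setting, unless another is named: electronic energy, ωB97M-V/def2-TZVP//B3LYP-D3(BJ)/def2-SVP, the gas phase, with a barrier measured from the separated molecules. On the four barriers, the blind forecast that the barriers would rise in the order the exo ethyl-bearing carbon at carbon path, the endo ethyl-bearing carbon at carbon path, the exo ethyl-bearing carbon at oxygen path and the endo ethyl-bearing carbon at oxygen path does not hold: in rising order of the barrier in electronic energy above the separated molecules at ωB97M-V/def2-TZVP//B3LYP-D3(BJ)/def2-SVP in the gas phase: the endo ethyl-bearing carbon at carbon path, 17.1 kcal/mol; the exo ethyl-bearing carbon at carbon path, 18.2 kcal/mol; the exo ethyl-bearing carbon at oxygen path, 19.4 kcal/mol; the endo ethyl-bearing carbon at oxygen path, 22.2 kcal/mol.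

Within the pairing that joins C7 to C1, the barrier in electronic energy above the separated molecules at ωB97M-V/def2-TZVP//B3LYP-D3(BJ)/def2-SVP in the gas phase of the endo ethyl-bearing carbon at carbon path lies 1.1 kcal/mol below that of the exo ethyl-bearing carbon at carbon path. The endo ethyl-bearing carbon at carbon path is favoured over the exo ethyl-bearing carbon at carbon path, of the paths computed. Across the two pairings, the barrier in electronic energy above the separated molecules at ωB97M-V/def2-TZVP//B3LYP-D3(BJ)/def2-SVP in the gas phase of the exo ethyl-bearing carbon at oxygen path lies 2.3 kcal/mol above that of the endo ethyl-bearing carbon at carbon path. For the remaining path, the barrier in electronic energy above the separated molecules at ωB97M-V/def2-TZVP//B3LYP-D3(BJ)/def2-SVP in the gas phase of the endo ethyl-bearing carbon at oxygen path lies 5.1 kcal/mol above that of the endo ethyl-bearing carbon at carbon path.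

What do the four transition states look like? In each of them the reacting atoms form a ring of five atoms. By bond order is meant the Wiberg bond order in the IAO basis, at B3LYP-D3(BJ)/def2-SVP. The transition state is early in all four paths.

Taking the paths in turn, the calculation places C7-C1 at 2.21 Å and O2-C9 at 2.16 Å at the transition state of the exo ethyl-bearing carbon at carbon path, with a synchronicity of 0.92 at the transition state of the exo ethyl-bearing carbon at carbon path. On average the two forming bonds stand at 37% of their change in bond order at the transition state of the exo ethyl-bearing carbon at carbon path.

Then the optimised structure has C7-C9 at 2.21 Å and O2-C1 at 2.10 Å at the transition state of the endo ethyl-bearing carbon at oxygen path, with a synchronicity of 0.97 at the transition state of the endo ethyl-bearing carbon at oxygen path. At the transition state of the endo ethyl-bearing carbon at oxygen path, C7-C9 and O2-C1 are about equally far along. On average the two forming bonds stand at 39% of their change in bond order at the transition state of the endo ethyl-bearing carbon at oxygen path.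

The third saddle point has C7-C9 at 2.20 Å and O2-C1 at 2.13 Å at the transition state of the exo ethyl-bearing carbon at oxygen path, with a synchronicity of 0.95 at the transition state of the exo ethyl-bearing carbon at oxygen path. C7-C9 and O2-C1 are about equally far along at the transition state of the exo ethyl-bearing carbon at oxygen path. On average the two forming bonds stand at 39% of their change in bond order at the transition state of the exo ethyl-bearing carbon at oxygen path.

The computed geometry of the remaining path has C7-C1 at 2.16 Å and O2-C9 at 2.16 Å at the transition state of the endo ethyl-bearing carbon at carbon path, with a synchronicity of 0.90 at the transition state of the endo ethyl-bearing carbon at carbon path. On average the two forming bonds stand at 38% of their change in bond order at the transition state of the endo ethyl-bearing carbon at carbon path.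

As for the products, in rising order of the reaction energy in electronic energy between the separate, relaxed molecules of the two sides at ωB97M-V/def2-TZVP//B3LYP-D3(BJ)/def2-SVP in the gas phase: the endo ethyl-bearing carbon at carbon path, -34.6 kcal/mol; the endo ethyl-bearing carbon at oxygen path, -32.9 kcal/mol, and the exo ethyl-bearing carbon at oxygen path, -32.4 kcal/mol, and the exo ethyl-bearing carbon at carbon path, -32.2 kcal/mol, about the same.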